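`CC(=O)[C:3]1=[CH:1][C@H:7](c2ccccc2)[S:2](=O)(=O)[CH2:9]1`

Can you take me through what this ring becomes when it gives up sulfur dioxide, and what margin to keep on a number for such a step?

Two groups are worth finding in the drawing: an acetyl group on C3 and a phenyl group on C7. The reaction as drawn is `CC(=O)[C:3]1=[CH:1][C@H:7](c2ccccc2)[S:2](=O)(=O)[CH2:9]1>>CC(=O)[C:3](/[CH:1]=[CH:7]/c1ccccc1)=[CH2:9].O=[S:2]=O`. As drawn, from left to right, this step is a cheletropic loss of sulfur dioxide from a 3-sulfolene to a diene.

Start with the left side. The reactant is a five-membered ring of four carbons and one sulfur, and reading round it gives C3, C1, C7, S2, C9. C3 and C1 share the ring's double bond, C3 bears the acetyl group, and C1 bears one hydrogen. C7 bears the phenyl group and one hydrogen, and it is a stereocentre as drawn. C9 is a methylene group between C3 and S2. S2 carries two doubly bonded oxygens, and its two ring bonds go to C7 and C9.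

Now the right side, which holds two separate molecules. One is sulfur dioxide: S2 with its two oxygens and no bond to carbon. The other is an open diene with the backbone C9, C3, C1, C7. It has a methylene end at C9, the acetyl group on C3 and the phenyl group on C7. Its C1-C7 double bond is drawn trans, with C3 and the phenyl group on opposite sides.

Two bonds break: C7-S2 and C9-S2. No new pair of atoms is joined. Among the carbons, C7-C1 rises to a double bond, C3-C9 rises to a double bond, and C1-C3 drops to a single bond.

The comparison is of electronic energies in the gas phase; each reaction energy is taken between the separate, relaxed molecules of the two sides; both levels are run on one set of geometries, from B3LYP-D3(BJ)/def2-SVP. At M06-2X/def2-TZVP this step's reaction energy is 14.4 kcal/mol; at ωB97M-V/def2-TZVP it is 16.3 kcal/mol; that is a shift of +1.9 kcal/mol. In this class, with 493 steps counted, the same change of level shifts the reaction energy by +0.8 kcal/mol in the median, by +0.4 kcal/mol to +1.5 kcal/mol in eight of ten; among those counted, this step lies over that span. For a further step of this class, add 0.8 kcal/mol to its reaction energy at M06-2X/def2-TZVP to estimate the one at ωB97M-V/def2-TZVP, with a margin of 0.7 kcal/mol, as far as that span reaches from the median; what the margin covers is the shift's spread among the counted steps, not the error of either level. On this step: 14.4 kcal/mol plus 0.8 kcal/mol gives 15.2 kcal/mol; the calculation at ωB97M-V/def2-TZVP has 16.3 kcal/mol, 1.1 kcal/mol away, outside the margin.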